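`C[c:11]1[n:6][n:5][cH:3][n:2][n:4]1.c1cncc([C:1]#[CH:10])c1>>C[C@@:11]12[N:6]=[N:5][C@@H:3]([N:2]=[N:4]1)[C:1](c1cccnc1)=[CH:10]2`

`C[c:11]1[n:6][n:5][cH:3][n:2][n:4]1.[CH:10]#[CH:1]>>C[C@@:11]12[N:6]=[N:5][C@@H:3]([N:2]=[N:4]1)[CH:1]=[CH:10]2`

Each of the two reactions drawn here, read from left to right, is a Diels-Alder reaction of an azine with an alkyne.

Same in both: the azine, a six-membered ring of C11, N6, N5, C3, N2 and N4, so four nitrogens and two carbons, with a methyl group on C11 and a hydrogen on C3. Same too: how it joins the alkyne. C11-C10 forms and C3-C1 forms, so the two ring carbons, which face each other across the ring, each take up one alkyne carbon. No bond is drawn as breaking, and all four nitrogens stay in the product. Within the ring, N4-N2 rises to a double bond and N6-N5 rises to a double bond, while C11-N4, C11-N6, N2-C3 and N5-C3 each drop to a single bond. C10-C1 is drawn triple in the alkyne and double in the product.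

The one change sits on C1, an atom that gains a bond. In the 3-pyridyl member, C1 carries a pyridine ring and C10 carries a hydrogen. In the hydrogen member, C1 carries a hydrogen, as C10 does, and the alkyne is plain ethyne. Both products are bicyclic. C11, with its methyl group, and C3, with its hydrogen, are the bridgeheads, and three two-atom bridges span them: N6-N5, N4-N2 and C10-C1. The group on C1 stays on that carbon bridge.

Each structure is optimised at B3LYP-D3(BJ)/def2-SVP, and the harmonic frequencies are computed on it at the same level; every barrier below is computed at B3LYP-D3(BJ)/def2-SVP in the gas phase; the zero of both barriers is the separated molecules; which barrier is the lower is said only for gaps over 1.0 kcal/mol; 298.15 K and 1 atm, ideal gas, are the conditions of the free energies; two freely moving molecules have become one body at the saddle point, which trades translation and rotation for vibration, and the free energy counts this trade where the electronic energy does not.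

In electronic energy the calculation gives 14.3 kcal/mol for the 3-pyridyl member and 14.2 kcal/mol for the hydrogen member; with 0.1 kcal/mol between the two, the barriers are too close to call.

In free energy the barrier is 28.9 kcal/mol for the 3-pyridyl member and 27.7 kcal/mol for the hydrogen member; between the two lies a gap of 1.2 kcal/mol, the hydrogen member being the lower.

From electronic energy to free energy the 3-pyridyl member's barrier moves by +14.6 kcal/mol and the hydrogen member's by +13.5 kcal/mol; the gap, the hydrogen member's barrier less the 3-pyridyl member's, goes from -0.1 kcal/mol to -1.2 kcal/mol: a move of 1.1 kcal/mol.

With 100 pairs of 84 reactions of this class counted, the sizes of the moves have these medians: 13.5 kcal/mol for a barrier, 1.2 kcal/mol for a gap; for eight of ten gaps the move is 1.8 kcal/mol or less; the order that is called in electronic energy, in 46 pairs, stands in free energy in 28, is turned round in 1 and is too close to call in 17; this pair is one of those counted.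

With a further pair of the class in view, what the gap is in electronic energy serves as the estimate in free energy, and eight of ten stay within 1.8 kcal/mol of that; against a gap's 1.2 kcal/mol, a barrier's own median move is 13.5 kcal/mol: twice as much or more; the 1.8 kcal/mol comes from the spread of the gaps' moves and says nothing of the error of the harmonic treatment.

This pair's gap moves by 1.1 kcal/mol, within the allowance of 1.8 kcal/mol; in electronic energy the two are too close to call; in free energy the hydrogen member has the lower barrier.

How often such an estimate holds was counted on some computed cases of the class; for further cases it may hold less often.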